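The reaction as drawn is `C[C@H:2]1[C:3](=O)[CH:9]=[C:8]1c1ccc(Cl)cc1>>C/[CH:2]=[C:8](\c1ccc(Cl)cc1)[CH:9]=[C:3]=O`. On the left stands a ring of four carbon atoms. Its members are C2, C3, C9 and C8, joined in that order, and C8 is bonded back to C2. C2 carries a methyl group and a hydrogen. C3 carries the carbonyl oxygen. C9 carries a hydrogen and is double-bonded to C8. C8 carries the chlorophenyl group, and C8 is bonded to both C2 and C9.

On the right the ring is gone and an open chain remains, running from C2 through C8 and C9 to C3. C2 still carries the methyl group and its hydrogen, C8 the chlorophenyl group and C9 its hydrogen. C3 now has double bonds to C9 and to the oxygen.

Reading across the arrow, C3-C2 breaks. C3-C9 rises to a double bond, C9-C8 drops to a single bond, and C8-C2 rises to a double bond. The step drawn here, read from left to right, is an electrocyclic ring opening of a cyclobutenone to a vinylketene.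

C3-C2 is the bond to watch along the path. Its two atoms are C3, the carbonyl carbon, and C2, the carbon with the methyl group. Read every energy as electronic energy at B3LYP-D3(BJ)/def2-SVP in the gas phase unless the sentence names something else, and every barrier as measured from the minimum at the reactant end of the path. By bond order is meant the Wiberg bond order in the IAO basis, by charge the IAO charge.

At which point of the path is C3-C2 half changed? C3-C2 is half changed at 48% of the stretch of the path in which the bonds change.

How long is C3-C2 as the path nears its top? 51% into the stretch of the path in which the bonds change, the electronic energy at B3LYP-D3(BJ)/def2-SVP in the gas phase stands at 25.0 kcal/mol above the minimum at the reactant end of the path; C3-C2 is 2.08 Å long (bond order 0.45).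

Where does the transition state lie? The transition state is reached at 52% of the stretch of the path in which the bonds change.

How far has the bond change come there? Judged by how far the bond change has come at the transition state, 56% (under 40% early, over 60% late), the transition state is central; the per cent of the stretch says where it lies on the way, which is another measure.

How high is the barrier? The calculation arrives at a barrier of 25.1 kcal/mol above the minimum at the reactant end of the path, in electronic energy at B3LYP-D3(BJ)/def2-SVP in the gas phase. Beside it stands a barrier of 27.8 kcal/mol above the minimum at the reactant end of the path, in electronic energy at ωB97M-V/def2-TZVP//B3LYP-D3(BJ)/def2-SVP in the gas phase.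

The path runs in one stage.

On the other side of the transition state, how far apart do C3 and C2 stand? 97% into the stretch of the path in which the bonds change, the electronic energy at B3LYP-D3(BJ)/def2-SVP in the gas phase stands at 15.0 kcal/mol above the minimum at the reactant end of the path; C3-C2 is 2.49 Å long (bond order 0.10). At 97% of that stretch the path is not yet at its end: the energy there lies 12.6 kcal/mol above the minimum at the product end of the path. For this step the calculation finds a reaction energy of 2.4 kcal/mol between the minima at the two ends of the path, in electronic energy at B3LYP-D3(BJ)/def2-SVP in the gas phase.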